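`C/[N:6]=[CH:1]/[C:2]([N+](=O)[O-])=[CH:9]\[O:5][C:3](C)=O>>C[N:6](/[CH:1]=[C:2](/[N+](=O)[O-])[CH:9]=[O:5])[C:3](C)=O`

`C/[N:6]=[CH:1]/[C:2](Br)=[CH:9]\[O:5][C:3](C)=O>>C[N:6](/[CH:1]=[C:2](/Br)[CH:9]=[O:5])[C:3](C)=O`

As drawn, from left to right, either reaction is a 1,5-shift of an acyl group from oxygen to nitrogen.

The single change between the two structures is the group on C2: the nitro member carries a nitro group there, and the bromo member carries a bromine atom. Everything else is shared. Each starting molecule is built on the chain N6, C1, C2, C9, O5. N6 bears a methyl group and is double-bonded to C1, which makes an imine. C2 is double-bonded to C9, and C9 carries O5, the oxygen of an enol acetate, with the acetyl carbon C3 bonded to it. In both reactions N6-C3 forms and O5-C3 breaks, so the acetyl group passes from O5 to N6. Along the chain, N6-C1 drops to a single bond, C1-C2 rises to a double bond, C2-C9 drops to a single bond and C9-O5 rises to a double bond. C2 itself neither gains nor loses a bond. It is next to C1 and C9, the atoms that carry N6 and O5. Each product is an aldehyde with its carbonyl at C9-O5. N6 is now an amide nitrogen bearing the methyl and acetyl groups, and the nitro group or the bromine atom stays on C2.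

The level and the medium stay the same throughout: B3LYP-D3(BJ)/def2-SVP, in the gas phase; both kinds of energy are computed on one set of geometries, optimised at B3LYP-D3(BJ)/def2-SVP, with the harmonic frequencies from there; for either member a barrier is the height above the reactant at its lowest located minimum; a gap is called only where it is larger than 1.0 kcal/mol; the free energies are for 298.15 K, each molecule taken as an ideal gas at 1 atm.

In electronic energy the barrier is 5.0 kcal/mol for the nitro member and 12.5 kcal/mol for the bromo member; the gap is 7.5 kcal/mol, and the lower barrier is the nitro member's.

The nitro member's barrier stands at 6.4 kcal/mol and the bromo member's at 14.4 kcal/mol in free energy; between the two lies a gap of 8.0 kcal/mol, the nitro member being the lower.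

From electronic energy to free energy the nitro member's barrier moves by +1.4 kcal/mol and the bromo member's by +1.9 kcal/mol; the gap between the two, counted as the bromo member's barrier less the nitro member's, changes from +7.5 kcal/mol to +8.0 kcal/mol, by 0.5 kcal/mol.

With 171 pairs of 150 reactions of this class counted, the same change of the kind of energy moves a barrier by 2.2 kcal/mol in the median and a pair's gap by 0.4 kcal/mol, sizes without sign; eight of ten gaps move by 1.0 kcal/mol or less; counted over the 104 pairs whose gap is called in electronic energy: the same order in free energy in 93, the other order in none, too close to call in 11; this pair is one of those counted.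

For a further pair of this class, carry the gap over from electronic energy to free energy unchanged and allow 1.0 kcal/mol, which covers eight cases of ten; the barriers themselves move at least twice as far: 2.2 kcal/mol in the median against 0.4 kcal/mol; none of these numbers says how accurate the harmonic treatment is.

This pair's gap moves by 0.5 kcal/mol, within the allowance of 1.0 kcal/mol; and the order stands: the lower barrier is the nitro member's in electronic energy and in free energy.

How often such an estimate holds was counted on some computed cases of the class; for further cases it may hold less often.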